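The bond to be made in `CC(C)C[C:7]([C-:8](C#N)[N+:3](C)=[CH2:1])=[O:9]>>CC(C)C[C:7]1=[C:8](C#N)[N:3](C)[CH2:1][O:9]1` is C1-O9, and the drawing has no bond that breaks outright. As drawn, from left to right, this step is a ring closure of an acyl azomethine ylide to a 4-oxazoline. The reactant, `[CH2:1]=[N+:3](C)[C-:8](C#N)[C:7](=[O:9])CC(C)C`, holds its reacting atoms in an open chain of five: O9, C7, C8, N3 and C1. C1 is a methylene end, carrying two hydrogens and joined by a double bond to N3. N3 carries the formal positive charge and a methyl group. C8, next to N3, carries the formal negative charge and the cyano group. C7 is the carbonyl carbon, double-bonded to O9, and its remaining substituent is an isobutyl group. In the product, `CC(C)C[C:7]1=[C:8](C#N)[N:3](C)[CH2:1][O:9]1`, the new C1-O9 bond closes a five-membered ring of O9, C1, N3, C8 and C7, and the structure carries no formal charge. Around that closure, N3-C1 drops to a single bond, C7-O9 drops to a single bond, and C8-C7 rises to a double bond. The barriers told here are electronic energies, all at B3LYP-D3(BJ)/def2-SVP; barriers are heights above the reactant at its lowest located minimum; the geometries are those optimised in the gas phase, and a solvent model enters by single-point energies on them. In a conductor-like polarizable continuum model of acetonitrile this step's barrier is 9.8 kcal/mol; in the SMD (solvation model based on density) continuum model of acetonitrile it is 9.1 kcal/mol; that makes a shift of -0.7 kcal/mol. In the class as counted, 43 steps, the shift of the barrier has -0.5 kcal/mol as its median and -0.7 kcal/mol to -0.4 kcal/mol as the span of eight in ten; this step is one of the counted; it lies at the lower edge of that span. If a further step of this class is in question, the barrier in the SMD model of acetonitrile is estimated as the one in the conductor-like model of acetonitrile less 0.5 kcal/mol, plus or minus 0.2 kcal/mol, the span's greatest distance from the median; that margin is on the change of model alone. Carried out on this step, the rule gives 9.8 kcal/mol less 0.5 kcal/mol, that is 9.3 kcal/mol, while the SMD model of acetonitrile gives 9.1 kcal/mol; the two lie 0.2 kcal/mol apart, inside the margin; with nothing taken off the gap would be 0.7 kcal/mol.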